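On seeing the open chain `C/C=C\C=C(/N)O` next to the ring `CC1C=CC1(N)O`, the forecaster thought of a four-carbon diene closing thermally on itself. With labels the step reads `C/[CH:9]=[CH:3]\[CH:4]=[C:5](/N)O>>C[CH:9]1[CH:3]=[CH:4][C:5]1(N)O`. The chain runs from C9 through C3 and C4 to C5. C9 carries a methyl group, and C5 carries an amino group and a hydroxyl group. C5-C9 forms, and a four-membered ring closes. As drawn, C5-C4 drops to a single bond, C4-C3 rises to a double bond, and C3-C9 drops to a single bond. In the ring, C5 has four single bonds.

The forecaster reasoned that the amino and hydroxyl groups feed electrons into the diene of the open chain and make it comfortable. It reasoned that both groups would be cut off from that conjugation once C5 is saturated. The forecaster argued that closing a diene to a small ring should already give up conjugation, and that the two groups on C5 would tilt the balance further toward the open form. The step was therefore expected to cost energy. From this the forecaster inferred that the transition state should look like the product, with the two chain ends already close and the new bond correspondingly short. For the barrier, the forecaster assumed an intrinsic price for such a closure, and it expected an added penalty for taking the two groups out of conjugation.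

Now to the calculation, beginning with the geometry at the top of the path. The reacting atoms form a ring of four atoms there, and the calculation gives a single imaginary frequency of 506i cm-1. The path has a single stage. The distance between the chain ends is the thing to look at next: the calculation gives C5-C9 measuring 2.24 Å at the transition state. On this length: the forecast of 2.12 Å for C5-C9 is 0.12 Å shorter than the calculated value and counts as a hit. For scale, the closed ring shows C5-C9 measuring 1.61 Å at the product end of the path.

How far have the four bonds come at that point? A word on terms: by bond order is meant the Wiberg bond order in the IAO basis, by charge the IAO charge, at B3LYP-D3(BJ)/def2-SVP. The calculation gives C5-C9 with a bond order of 0.43 at the transition state and C5-C4 with a bond order of 1.17. The other two bonds of the chain are C4-C3 with a bond order of 1.62 and C3-C9 with a bond order of 1.31. For the new bond, C5-C9 stands at 44% of its change in bond order. On the position of the saddle point: the blind forecast that the transition state would be late does not hold: the saddle point is central.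

The charges on the two chain ends can be followed along the way. C5 carries 0.33 e on C5 at the reactant end of the path and 0.34 e on C5 at the transition state. For the methyl-bearing end the calculation gives -0.17 e on C9 at the reactant end of the path and -0.23 e on C9 at the transition state.

That leaves the energies, and a convention for them: barriers are counted from the minimum at the reactant end of the path; unless something else is named they are given in electronic energy, in the gas phase, at ωB97M-V/def2-TZVP//B3LYP-D3(BJ)/def2-SVP. Between open chain and ring the calculation gives a reaction energy in electronic energy between the minima at the two ends of the path at ωB97M-V/def2-TZVP//B3LYP-D3(BJ)/def2-SVP in the gas phase that comes to 15.7 kcal/mol. For the climb to the saddle point the calculation gives a 49.0 kcal/mol barrier in electronic energy above the minimum at the reactant end of the path at ωB97M-V/def2-TZVP//B3LYP-D3(BJ)/def2-SVP in the gas phase. On this number: the blind forecast of 47.0 kcal/mol for the barrier in electronic energy above the minimum at the reactant end of the path at ωB97M-V/def2-TZVP//B3LYP-D3(BJ)/def2-SVP in the gas phase lies 2.0 kcal/mol under the calculated value and counts as a hit.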